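`CO[C:4]([O:5][CH2:1][C:8](c1ccccc1)=[CH2:3])=[S:9]>>CO[C:4](=[O:5])[S:9][CH2:3][C:8](c1ccccc1)=[CH2:1]`

`CC[C:8](=[CH2:3])[CH2:1][O:5][C:4](OC)=[S:9]>>CC[C:8]([CH2:3][S:9][C:4](OC)=[O:5])=[CH2:1]`

As drawn, from left to right, either reaction is a [3,3] rearrangement of an O-allylic thiono compound to the S-allylic thiolo compound, drawn as one step.

The single change between the two structures is the group on C8: a phenyl ring in the phenyl member, an ethyl group in the ethyl member. The remaining atoms are common to both. In each reactant, carbon C4 carries a methoxy group, a double bond to sulfur S9 and a single bond to oxygen O5. O5 is bonded to the methylene carbon C1, C1 is bonded to C8, and C8 is joined by a double bond to the terminal methylene carbon C3. In both members the new bond S9-C3 forms and O5-C1 breaks. In the same step, C4-O5 rises to a double bond, S9-C4 drops to a single bond, C1-C8 rises to a double bond and C8-C3 drops to a single bond. The varied group stands on C8, an atom that belongs to neither the forming nor the breaking bond and lies next to C1 and C3, the carbons that do. In each product, C4 carries the methoxy group, a double bond to O5 and a single bond to S9. S9 is bonded to C3, C3 to C8, and C1 is the terminal methylene carbon, doubly bonded to C8, which keeps its phenyl ring or ethyl group.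

Both levels are asked on one set of geometries, optimised at B3LYP-D3(BJ)/def2-SVP; the zero of both barriers is the reactant at its lowest located minimum; at 1.0 kcal/mol or less a gap counts as too close to call; the barriers are told in electronic energy, in the gas phase. The phenyl member's barrier stands at 30.8 kcal/mol and the ethyl member's at 34.6 kcal/mol at M06-2X/def2-TZVP: the phenyl member has the lower one, by 3.8 kcal/mol. At ωB97M-V/def2-TZVP, the phenyl member has a barrier of 29.3 kcal/mol and the ethyl member one of 32.8 kcal/mol; between the two lies a gap of 3.5 kcal/mol, the phenyl member being the lower. Between M06-2X/def2-TZVP and ωB97M-V/def2-TZVP the two barriers move by -1.5 kcal/mol (the phenyl member) and -1.8 kcal/mol (the ethyl member); the ethyl member's barrier less the phenyl member's makes a gap of +3.8 kcal/mol before the change and of +3.5 kcal/mol after, a move of 0.3 kcal/mol. For the 143 pairs counted in this class, which 121 reactions make up, barriers move by 1.2 kcal/mol in the median, gaps by 0.2 kcal/mol, each taken without its sign; in eight of ten pairs the gap moves by 0.4 kcal/mol at most; where the gap is called at M06-2X/def2-TZVP, in 80 pairs, the order holds at ωB97M-V/def2-TZVP in 73, turns in none and is too close to call in 7; the count holds this pair too. Turning to a further pair of the class, take the gap at M06-2X/def2-TZVP as the estimate of the gap at ωB97M-V/def2-TZVP, usually to within 0.4 kcal/mol; against a gap's 0.2 kcal/mol, a barrier's own median move is 1.2 kcal/mol: twice as much or more; none of these numbers says how accurate either level is. For this pair the gap's move is 0.3 kcal/mol: within the 0.4 kcal/mol of eight in ten; the order of the two holds, with the phenyl member the lower at M06-2X/def2-TZVP as at ωB97M-V/def2-TZVP.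

How often such an estimate holds was counted on some computed cases of the class; for further cases it may hold less often.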